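`CC(C)(C)[C:6]([CH2:7][O:3][CH:1]=[CH2:2])=[CH2:5]>>CC(C)(C)[C:6](=[CH2:7])[CH2:5][CH2:2][CH:1]=[O:3]`

`CS[C:6]([CH2:7][O:3][CH:1]=[CH2:2])=[CH2:5]>>CS[C:6](=[CH2:7])[CH2:5][CH2:2][CH:1]=[O:3]`

The two reactions drawn here belong to one class: read from left to right, each is a Claisen-type [3,3]-sigmatropic rearrangement of an allyl vinyl or allyl aryl ether, sulfide or amine.

The reacting framework is the same in the tert-butyl member and in the methylthio member: O3 carries a vinyl group, C1 and C2, on one side and an allylic methylene carbon, C7, on the other, and C7 is bonded to C6, which is doubly bonded to the terminal carbon C5. Each molecule is an allyl vinyl ether. In both reactions the new bond C2-C5 forms between the two terminal methylene carbons, and O3-C7 breaks. In the same step C1-O3 rises to a double bond, C2-C1 drops to a single bond, C7-C6 rises to a double bond and C6-C5 drops to a single bond. The one group that is changed stands on C6: a tert-butyl group, bonded through its quaternary carbon, in the tert-butyl member, and a methylthio group, bonded through sulfur, in the methylthio member. C6 neither gains nor loses a neighbour in the reaction; it stands next to C5, which gains a bond, and next to C7, which loses one. Each product is an aldehyde with O3 doubly bonded to C1, a chain running from C1 through C2 and C5 to C6, and C7 as a terminal methylene on C6, where the group of each member remains.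

At 1.0 kcal/mol or less a gap counts as too close to call; the energies at both levels rest on the geometries optimised at B3LYP-D3(BJ)/def2-SVP; the barriers are given in electronic energy, in the gas phase; a barrier means, for both members, the height above the reactant at its lowest located minimum.

At B3LYP/def2-SVP one finds a barrier of 31.7 kcal/mol for the tert-butyl member and of 29.7 kcal/mol for the methylthio member; between the two lies a gap of 2.0 kcal/mol, the methylthio member being the lower.

At B3LYP-D3(BJ)/def2-SVP, the tert-butyl member has a barrier of 28.3 kcal/mol and the methylthio member one of 26.4 kcal/mol, a gap of 1.9 kcal/mol with the methylthio member as the lower.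

Set against B3LYP/def2-SVP, B3LYP-D3(BJ)/def2-SVP moves the tert-butyl member's barrier by -3.4 kcal/mol and the methylthio member's by -3.3 kcal/mol; the gap between the two, counted as the methylthio member's barrier less the tert-butyl member's, changes from -2.0 kcal/mol to -1.9 kcal/mol, by 0.1 kcal/mol.

With 1,500 pairs of 1,538 reactions of this class counted, 3.3 kcal/mol is the median size of a barrier's move and 0.5 kcal/mol that of a gap's; eight of ten gaps move by 1.0 kcal/mol or less; among the 877 pairs with a called gap at B3LYP/def2-SVP the order is the same at B3LYP-D3(BJ)/def2-SVP for 732, the other way round for none and too close to call for 145; this pair is among those counted.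

If a further pair of this class is in question, the gap at B3LYP/def2-SVP carries over to B3LYP-D3(BJ)/def2-SVP as it is, within 1.0 kcal/mol in eight cases of ten; against a gap's 0.5 kcal/mol, a barrier's own median move is 3.3 kcal/mol: twice as much or more; these numbers leave aside how near either level comes to the truth.

This pair's gap moves by 0.1 kcal/mol, within the allowance of 1.0 kcal/mol; the pair's order holds: the methylthio member has the lower barrier at B3LYP/def2-SVP and at B3LYP-D3(BJ)/def2-SVP.

How often such an estimate holds was counted on some computed cases of the class; for further cases it may hold less often.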